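The bonds to be made and broken are read from the reaction as drawn, `C[CH2:5][OH:9].CC(C)OC[CH:2]=[O:3]>>C[CH:5]=[O:9].CC(C)OC[CH2:2][OH:3]`. The step drawn here, read from left to right, is an uncatalysed transfer of two hydrogens from an alcohol to a carbonyl group. The alcohol is ethanol, `C[CH2:5][OH:9]`, and the carbonyl partner is the aldehyde `CC(C)OC[CH:2]=[O:3]`. In the alcohol, C5 carries a methyl group, O9, H5 and one unnamed hydrogen, and O9 carries H9. In the aldehyde, C2 is double-bonded to O3 and carries one hydrogen and a methylene group; this methylene group is joined to an ether oxygen that bears an isopropyl group. H5 passes from C5 to C2: H5-C5 breaks and H5-C2 forms. H9 passes from O9 to O3: O9-H9 breaks and H9-O3 forms. C5-O9 rises to a double bond, which gives the aldehyde `CC=O`. C2-O3 drops to a single bond, which gives the alcohol `CC(C)OC[CH2:2][OH:3]`, where C2 carries two hydrogens and O3 is a hydroxyl oxygen. All four species are neutral as drawn. Barriers are heights above the separated molecules; a solvent model enters by single points alone, on the geometries optimised in the gas phase; all barriers rest on electronic energies from B3LYP-D3(BJ)/def2-SVP. For this step the calculation gives a barrier of 16.9 kcal/mol in the gas phase and of 18.3 kcal/mol in a conductor-like polarizable continuum model of toluene; the shift with the change of medium is +1.4 kcal/mol. Taking the 249 counted steps of the class together, the shift of the barrier has +1.4 kcal/mol as its median and +1.0 kcal/mol to +1.7 kcal/mol as the span of eight in ten; this step, itself counted, lies within that span. When a further step of the class is taken up, add 1.4 kcal/mol to its barrier in the gas phase to estimate the one in the conductor-like model of toluene, plus or minus 0.4 kcal/mol (so far does the span reach from its median); no error of a continuum model is in that margin, only the spread of the shift. Put to this step, the rule gives 16.9 kcal/mol plus 1.4 kcal/mol, or 18.3 kcal/mol: to the tenth the barrier computed in the conductor-like model of toluene; without the 1.4 kcal/mol of the rule the gap is 1.4 kcal/mol. B3LYP-D3(BJ)/def2-SVP puts this step's gas-phase barrier too low: on the same geometries ωB97M-V/def2-TZVP gives 25.6 kcal/mol.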